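`C[C:3]#[CH:6].C[C:7](N)=[O:4]>>C[C:3]1=[CH:6][C@:7](C)(N)[O:4]1` joins propyne, a terminal alkyne bearing one methyl group, to acetamide across its carbonyl group, and the product is a four-membered ring holding one oxygen and one ring double bond. Two bonds form, C7-C6 and O4-C3. The drawn triple bond of the alkyne becomes a double bond, and the drawn carbonyl double bond becomes a single bond. In the calculation, where the path begins, the two partners lie side by side in one complex.

The IAO charges on the labelled atoms, at B3LYP-D3(BJ)/def2-SVP, in e, each at the reactant end of the path, at the transition state and at the product end: C7 0.45, 0.48, 0.34; O4 -0.50, -0.32, -0.41; C3 0.00, 0.08, 0.24; C6 -0.27, -0.58, -0.33.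

C6 is the terminal carbon of the alkyne, the one that carries the hydrogen atom, and in the product it stands between the ring double bond and the carbon bearing the amino group; at the transition state C6 is more negative than at the reactant end of the path, by 0.31 e, and than at the product end, by 0.25 e. O4 is the carbonyl oxygen of the amide and becomes the ring oxygen, and the largest shift toward positive charge among the labelled atoms on the way to the transition state is O4's: 0.18 e.

Once more in the order reactant end of the path, transition state, product end, the bonds that change have these Wiberg orders (IAO basis, at B3LYP-D3(BJ)/def2-SVP): C7-C6 0.00, 0.12, 0.96; O4-C3 0.00, 0.71, 1.05; C7-O4 1.70, 1.31, 0.81; C3-C6 2.87, 2.01, 1.75.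

O4-C3 links the amide oxygen to the methyl-bearing carbon of the alkyne, whereas C7-C6 links the carbonyl carbon to the alkyne terminus; among the bonds that form or break the one furthest along at the transition state is O4-C3, which forms, at 68% of its change in bond order; the one least far along is C7-C6, which forms, at 12%. A synchronicity of 1 would mean that the bonds that form or break (C7-C6 and O4-C3) have all gone through the same share of their change in bond order at the transition state; it is 0.30, and the bonds that only change their order are not counted in it. Added up over the changing bonds that end at one atom, the Wiberg orders at the reactant end of the path, at the transition state and at the product end come to: C6 (C7-C6 and C3-C6): 2.87, 2.13, 2.71, lowest at the transition state; O4 (O4-C3 and C7-O4): 1.70, 2.02, 1.86, highest at the transition state. Of every 100 labelled atoms, in the steps computed for this set as this one was, that have two or more changing bonds and are more negative at the transition state than at either end of the path, the sum of these bonds' orders is lowest at the transition state, by 0.10 or more against both ends, in 95, neither lowest nor highest by that much in 5, and highest in 0; C6 is one of the 95 with the lowest sum at the transition state.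

With the reacting atoms C3, C6, C7 and O4 arranged in a ring of four atoms at the transition state, the computed climb to the oxygen-containing ring comes out as a 48.4 kcal/mol barrier in electronic energy above the separated molecules at ωB97M-V/def2-TZVP//B3LYP-D3(BJ)/def2-SVP in the gas phase.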